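Let us start at the reactant end of the path, with every bond still as drawn. You have `C=C[NH+:6]([O-:3])[CH:7]=C` in front of you. Look at N6: it carries a hydrogen, two vinyl groups and the oxygen O3, and it bears the formal positive charge, while O3 bears the negative one. One of the vinyl groups is attached through the carbon C7. Now look at the product, `C=C[NH:6][O:3][CH:7]=C`. What is different? O3 now stands between N6 and C7, and both formal charges are gone. The nitrogen-oxygen bond is there on both sides of the arrow.

So the list of changes is short. C7-O3 forms. N6-C7 breaks. The vinyl carbon moves from nitrogen to the neighbouring oxygen, and the three reacting atoms N6, O3 and C7 make up a ring of three atoms at the transition state.

That leaves you with questions which the drawing alone does not settle. How high is the climb? Where on the way does the top lie? How do the two bonds stand at the two ends of the stretch in which they change?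

Two conventions are needed for the walk. For the energies, the level is B3LYP-D3(BJ)/def2-SVP in the gas phase and the energies are given in electronic energy, unless something else is named; a barrier is counted from the minimum at the reactant end of the path. For the bonds, by bond order is meant the Wiberg bond order in the IAO basis.

Take a point near the start of the stretch, and keep your eye on the distance from C7 to O3 and on the bond that holds C7 to nitrogen. 4% into the stretch of the path in which the bonds change, the electronic energy at B3LYP-D3(BJ)/def2-SVP in the gas phase stands at 15.3 kcal/mol above the minimum at the reactant end of the path; C7-O3 is 1.92 Å long (bond order 0.18), N6-C7 is 1.48 Å long (0.90).

Next you want the top of the path. Where is it? In the calculation, the transition state comes at 31% of the stretch of the path in which the bonds change. What kind of transition state is that? Judged by how far the bond changes have come, the transition state is early. How do the three atoms stand there? 31% into the stretch of the path in which the bonds change, the electronic energy at B3LYP-D3(BJ)/def2-SVP in the gas phase stands at 27.3 kcal/mol above the minimum at the reactant end of the path; C7-O3 is 1.69 Å long (bond order 0.49), N6-C7 is 1.59 Å long (0.66).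

And the course of the two bonds? For the new bond, C7-O3 reaches half of its change at 35% of the stretch of the path in which the bonds change. For the old one, N6-C7 reaches half of its change at 43% of that stretch. As for the shape of the whole event, along the path the bonds change in one stage.

Now the height itself. The path's own top corresponds to a barrier in electronic energy above the minimum at the reactant end of the path at B3LYP-D3(BJ)/def2-SVP in the gas phase that comes to 27.3 kcal/mol. A single-point energy on the same geometries gives a barrier in electronic energy above the minimum at the reactant end of the path at ωB97M-V/def2-TZVP//B3LYP-D3(BJ)/def2-SVP in the gas phase that comes to 30.1 kcal/mol.

What remains is the product end. Look once more at the same two distances, and at where the energy stands relative to the starting minimum. 100% into the stretch of the path in which the bonds change, the electronic energy at B3LYP-D3(BJ)/def2-SVP in the gas phase stands at 18.9 kcal/mol below the minimum at the reactant end of the path; C7-O3 is 1.39 Å long (bond order 0.97), N6-C7 is 2.12 Å long (0.03).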